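Reading the groups off `CC/[N:5]=[N+:7](\C)[N-:4]C(C)=O.[CH:8]#[CH:1]>>CC[N:5]1[N:7](C)[N:4](C(C)=O)[CH:1]=[CH:8]1`: N5 carries an ethyl group, N7 a methyl group, and N4 an acetyl group, attached through its carbonyl carbon. As drawn, from left to right, this step is a 1,3-dipolar cycloaddition of an azimine to an alkyne. Along its chain, the azimine `CC/[N:5]=[N+:7](\C)[N-:4]C(C)=O` is three nitrogens in a row, N5, N7 and N4, with N7 in the middle. Formal charges stand on two of them: plus on N7, minus on N4. N5 is neutral and double-bonded to N7, and the link from N7 to N4 is drawn as a single bond. The two ends of the chain, N5 and N4, are the atoms that meet the alkyne, and N7 takes on no new partner. The alkyne `[CH:8]#[CH:1]` is acetylene itself: C8 and C1 are joined by a triple bond, and each bears one hydrogen, with no substituent at either end. Two bonds form, N5-C8 and N4-C1. N5-N7 drops to a single bond. C8-C1 is triple in the alkyne and double in the product. The acetyl, ethyl and methyl groups take no part in the bond changes as drawn. The product `CC[N:5]1[CH:8]=[CH:1][N:4](C(C)=O)[N:7]1C` holds a new five-membered ring of N5, N7, N4, C1 and C8, with C1 and C8 each still bearing a hydrogen, and its three nitrogens carry no formal charge. Counted from the separated molecules: electronic energies, gas phase, geometries from B3LYP-D3(BJ)/def2-SVP throughout. 8.3 kcal/mol at B3LYP-D3(BJ)/def2-SVP, 12.8 kcal/mol at B3LYP-D3(BJ)/def2-TZVP: this step's barrier moves by +4.5 kcal/mol between the two. Of its class 279 steps are computed alike: for them that move has a median of +5.2 kcal/mol, and eight of ten lie between +3.7 kcal/mol and +6.3 kcal/mol: this step lies inside that span. The barrier at B3LYP-D3(BJ)/def2-SVP with the class's median added came within 1.5 kcal/mol of the barrier at B3LYP-D3(BJ)/def2-TZVP in eight of ten or more of these steps: allow for as much on a next step of the class. This step's own sum, 13.5 kcal/mol, misses its barrier at B3LYP-D3(BJ)/def2-TZVP by 0.7 kcal/mol: within the allowance; with nothing added the two barriers lie 4.5 kcal/mol apart; this step is one of the 279 steps counted.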